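What happens to the bonds in this step, and what barrier does the calculation give when it is done two ways?

Start with the groups that the drawing places on the carbons that react: `C[C:4](/[CH:3]=[CH:6]\O)=[C:5](\C)N>>C[C:4]1=[CH:3][CH:6](O)[C:5]1(C)N`. In this step a carbon-carbon bond forms, a carbon-carbon single bond becomes a double bond and two carbon-carbon double bonds become single bonds; the steps of its class, steps that start from one molecule, taken from a public data set and computed anew, all share this pattern of bonds between the same elements. Membership goes by the changing bonds and by which of them share an atom, not by what else the molecule bears; the largest member has 10 non-hydrogen atoms.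

The reactant is an open chain of four carbons, running C5, C4, C3, C6, with double bonds at C5-C4 and C6-C3 and a single bond at C4-C3. C5, at one end of the chain, carries a methyl group and an amino group. Its neighbour C4 carries a methyl group, and C3 carries one hydrogen. C6, at the other end, carries one hydrogen and a hydroxyl group. The two chain ends are the atoms that join: C5-C6 forms. C5-C4 drops to a single bond, C6-C3 drops to a single bond, and C4-C3 rises to a double bond. At the saddle point the reacting atoms form a ring of four atoms. The product holds a new ring of four carbons with its one double bond at C4-C3, where C4 bears the methyl group and C3 the hydrogen; C5 bears the methyl and amino groups on a ring carbon with four single bonds, and C6 bears the hydroxyl group and the hydrogen.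

Barriers from the minimum at the reactant end of the path, in electronic energy, in the gas phase, on geometries optimised at B3LYP-D3(BJ)/def2-SVP. This step's barrier reads 60.2 kcal/mol at M06-2X/def2-TZVP and 58.8 kcal/mol at ωB97M-V/def2-TZVP, a move by -1.4 kcal/mol. Among the 388 steps of its class computed alike the median move is -1.5 kcal/mol; between -1.9 kcal/mol and -1.1 kcal/mol lie eight of ten: this step lies inside that span. What carries over to a next step computed alike is the barrier at M06-2X/def2-TZVP plus the class's median, with an allowance of 0.4 kcal/mol, as an estimate of the barrier at ωB97M-V/def2-TZVP: in the class itself that held for eight of ten or more of the steps. This step's own barriers, 60.2 kcal/mol at M06-2X/def2-TZVP and 58.8 kcal/mol at ωB97M-V/def2-TZVP, differ by 1.4 kcal/mol; adding the median gives 58.7 kcal/mol and leaves 0.1 kcal/mol: within the allowance. This step is itself among the 388 steps counted.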